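Look at the reaction as drawn: `C[S@@:5](=O)[O:3][CH2:1][C:9](C(F)(F)F)=[CH2:4]>>C[S@:5](=O)([CH2:4][C:9](C(F)(F)F)=[CH2:1])=[O:3]`. As drawn, from left to right, this step is a [2,3] rearrangement of an allyl sulfinate to an allyl sulfone. What sits on the sulfur of the sulfinate? S5 carries a methyl group, a terminal oxygen and O3, and it is drawn with a defined configuration. O3 links S5 to C1, a methylene carbon with two hydrogens. And what stands next to C1? You find C9, which carries the trifluoromethyl group and a double bond to C4, the methylene end of the alkene, also with two hydrogens. Now, which bonds change? C4-S5 forms, joining the sulfur to that methylene end. C1-O3 breaks. C9-C1 rises to a double bond, which makes C1 the methylene end of the alkene in the sulfone. C4-C9 drops to a single bond. O3-S5 rises to a double bond, and you can see two doubly bonded oxygens on the sulfur of the product. Which atoms react? At the saddle point, S5, O3, C1, C9 and C4 form a ring of five atoms. One level serves throughout, B3LYP-D3(BJ)/def2-SVP, and the energies are electronic; a barrier is counted from the reactant at its lowest located minimum; nothing was optimised in a solvent model: the gas-phase geometries are kept, and the energy in such a model is computed on them as they are. For this step the calculation gives a barrier of 31.6 kcal/mol in a conductor-like polarizable continuum model of acetonitrile and of 31.7 kcal/mol in the SMD (solvation model based on density) continuum model of acetonitrile; the shift with the change of model is +0.1 kcal/mol. Across the 96 steps counted in this class, a median shift of +0.5 kcal/mol is found, and a span of +0.3 kcal/mol to +0.9 kcal/mol for eight of ten; this step belongs to those counted and lies below that span. As for a further step of this class, to get the barrier in the SMD model of acetonitrile, add 0.5 kcal/mol to the one in the conductor-like model of acetonitrile, plus or minus 0.4 kcal/mol (so far does the span reach from its median); the margin is as wide as the shift scatters in the class and says nothing of a model's accuracy; with 0.4 kcal/mol of margin on 0.5 kcal/mol, eight cases of ten share the sign of the shift, while its size runs from +0.3 kcal/mol to +0.9 kcal/mol. Taking this step as the case, 31.6 kcal/mol plus 0.5 kcal/mol is 32.1 kcal/mol; in the SMD model of acetonitrile the calculation finds 31.7 kcal/mol, so that 0.4 kcal/mol lies between the two, inside the margin; without the 0.5 kcal/mol of the rule the gap is 0.1 kcal/mol, the smaller of the two: here the 0.5 kcal/mol takes the estimate further off; a step past the span's end nearer the median may still be inside the margin, which goes by the longer side.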